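`C[C@H](C1CCC1)[c:9]1[n:1][s:2][c:8](=O)[o:4]1>>C[C@H](C1CCC1)[C:9]#[N+:1][S-:2].O=[C:8]=[O:4]`

`COC(OC)[C@H](C)[c:9]1[n:1][s:2][c:8](=O)[o:4]1>>COC(OC)[C@H](C)[C:9]#[N+:1][S-:2].O=[C:8]=[O:4]`

The two reactions drawn here belong to one class: read from left to right, each is a loss of carbon dioxide from a 1,3,4-oxathiazol-2-one to a nitrile sulfide.

Both the cyclobutyl member and the dimethoxymethyl member share one reacting core: a five-membered ring of C9, N1, S2, C8 and O4, in which C8 carries an exocyclic carbonyl oxygen and C9 carries the side chain. In each reaction, two ring bonds break, C9-O4 and S2-C8. C8-O4 rises to a double bond. C9 and N1 are joined by a triple bond in the drawn product, where N1 bears a formal positive charge and S2 a formal negative charge. The products are carbon dioxide, which holds C8, O4 and the carbonyl oxygen, and a nitrile sulfide, which holds the chain C9, N1, S2 with the side chain still on C9. That side chain is attached to C9 through one carbon, which carries a hydrogen and a methyl group in both molecules. The one changed group stands on this carbon: a four-membered carbon ring in the cyclobutyl member, and a carbon bearing two methoxy groups and a hydrogen in the dimethoxymethyl member. It lies one carbon away from C9, an atom that loses a bond, and is bonded to no labelled atom.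

The geometries come from B3LYP-D3(BJ)/def2-SVP for both kinds of energy, the harmonic frequencies from the same level; the barriers are given at B3LYP-D3(BJ)/def2-SVP, in the gas phase, all of them; a gap is called only where it is larger than 1.0 kcal/mol; for either member a barrier is the height above the reactant at its lowest located minimum; the free energies are for 298.15 K, each molecule taken as an ideal gas at 1 atm. The cyclobutyl member's barrier stands at 32.5 kcal/mol and the dimethoxymethyl member's at 31.0 kcal/mol in electronic energy; the gap is 1.5 kcal/mol, and the lower barrier is the dimethoxymethyl member's. In free energy, the cyclobutyl member has a barrier of 30.3 kcal/mol and the dimethoxymethyl member one of 28.4 kcal/mol; between the two lies a gap of 1.9 kcal/mol, the dimethoxymethyl member being the lower. The cyclobutyl member's barrier moves by -2.2 kcal/mol from electronic energy to free energy, the dimethoxymethyl member's by -2.6 kcal/mol; taken as the dimethoxymethyl member's barrier less the cyclobutyl member's, the gap is -1.5 kcal/mol in electronic energy and -1.9 kcal/mol in free energy, a move of 0.4 kcal/mol. Over 189 counted pairs, made of 157 reactions of this class, a gap moves by 0.2 kcal/mol in the median where a barrier moves by 3.3 kcal/mol (sizes alone), and by 0.5 kcal/mol or less in eight pairs of ten; 73 of the pairs have a gap that is called in electronic energy: in free energy the order is kept in 64 of these, turned round in none and too close to call in 9; this pair is one of those counted. Should a further pair of this class come up, the gap in free energy is estimated as the gap in electronic energy, plus or minus 0.5 kcal/mol in eight cases of ten; a single barrier is another matter: its median move, 3.3 kcal/mol, is at least twice the gap's, 0.2 kcal/mol; how true the harmonic treatment is lies outside these numbers. This pair's gap moves by 0.4 kcal/mol, within the allowance of 0.5 kcal/mol; the pair's order holds: the dimethoxymethyl member has the lower barrier in electronic energy and in free energy.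

How often such an estimate holds was counted on some computed cases of the class; for further cases it may hold less often.

The electronic barriers are better taken from ωB97M-V/def2-TZVP, which on the same geometries gives 39.6 kcal/mol for the cyclobutyl member and 37.4 kcal/mol for the dimethoxymethyl member.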